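`CC(=O)/[CH:6]=[CH:5]/[CH:2]=[CH2:9].Fc1cccc([CH:7]=[O:8])c1`

What does exchanging the acetyl group on C6 for a fluoro group do to the barrier and to the transition state of this ring closure with the same aldehyde?

As drawn, the acetyl member is `CC(=O)/[CH:6]=[CH:5]/[CH:2]=[CH2:9].Fc1cccc([CH:7]=[O:8])c1>>CC(=O)[C@H:6]1[CH:5]=[CH:2][CH2:9][C@H:7](c2cccc(F)c2)[O:8]1` and the fluoro member is `F/[CH:6]=[CH:5]/[CH:2]=[CH2:9].Fc1cccc([CH:7]=[O:8])c1>>Fc1cccc([C@H:7]2[CH2:9][CH:2]=[CH:5][C@H:6](F)[O:8]2)c1`. In both, the varied group sits on C6, an end of the diene and an atom that gains a bond to O8. The other end of the diene, C9, bears only hydrogens, and the aldehyde carbon C7 gains its bond there. Two bonds form, C9-C7 and C6-O8, while C7-O8, C5-C6 and C2-C9 drop to single bonds and C2-C5 rises to a double bond. The drawn product is a six-membered ring holding O8.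

The forecaster reasoned that the aldehyde would act as the electron-poor partner and that the diene's donor orbital at C9 would matter most for bonding to C7. The forecaster thought that the acetyl group would lower this donor orbital and weaken the interaction. It reasoned that the fluoro group would donate a lone pair into the diene and raise the orbital, though its pull through the bonds should blunt part of this. The forecaster concluded that the fluoro member would have the lower barrier, and it guessed a size for the gap.

Unless something else is named, barriers are counted from the separated molecules and given in electronic energy, in the gas phase, at ωB97M-V/def2-TZVP//B3LYP-D3(BJ)/def2-SVP. The members are compared by their exo transition states, and the endo ones are left out. The blind forecast that the fluoro member would have the lower barrier holds: the barrier in electronic energy above the separated molecules at ωB97M-V/def2-TZVP//B3LYP-D3(BJ)/def2-SVP in the gas phase for the fluoro member, 23.4 kcal/mol, is lower than that for the acetyl member, 27.1 kcal/mol. As to the size of the gap, the blind forecast of 3.0 kcal/mol for the gap by which the fluoro member would lie below the other, both barriers taken in electronic energy above the separated molecules at ωB97M-V/def2-TZVP//B3LYP-D3(BJ)/def2-SVP in the gas phase, came out 0.7 kcal/mol too small, which counts as a hit. Going from the acetyl member to the fluoro member, the calculation finds that the barrier in electronic energy above the separated molecules at ωB97M-V/def2-TZVP//B3LYP-D3(BJ)/def2-SVP in the gas phase of the fluoro member lies 3.7 kcal/mol below that of the acetyl member.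

For the transition states, by bond order is meant the Wiberg bond order in the IAO basis, at B3LYP-D3(BJ)/def2-SVP. The bond at the atom carrying the group is C6-O8. On its length, C6-O8 at the transition state of the fluoro member, 1.95 Å, is shorter than that bond at the transition state of the acetyl member, 1.99 Å. On how far it has come, the share of its change in bond order that C6-O8 has made at the transition state of the acetyl member, 40%, and that at the transition state of the fluoro member, 37%, are about the same.

The other forming bond, at the bare end of the diene, is C9-C7. In the optimised structures, C9-C7 at the transition state of the fluoro member, 2.13 Å, is longer than that bond at the transition state of the acetyl member, 2.03 Å. By bond order, the share of its change in bond order that C9-C7 has made at the transition state of the acetyl member, 50%, is larger than that at the transition state of the fluoro member, 43%. On the path as a whole, the transition state of the acetyl member is central, and the transition state of the fluoro member is early.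

Each member ends in its product, and the reaction energy in electronic energy between the separate, relaxed molecules of the two sides at ωB97M-V/def2-TZVP//B3LYP-D3(BJ)/def2-SVP in the gas phase for the acetyl member, -22.4 kcal/mol, is higher than that for the fluoro member, -33.5 kcal/mol. Two further barriers complete the energies: the barrier in electronic energy above the separated molecules at B3LYP-D3(BJ)/def2-SVP in the gas phase for the acetyl member, 22.6 kcal/mol, is higher than that for the fluoro member, 18.5 kcal/mol.

How does the barrier go with the C9-C7 distance in this pair?

In this pair the lower barrier in electronic energy above the separated molecules at ωB97M-V/def2-TZVP//B3LYP-D3(BJ)/def2-SVP in the gas phase goes with the longer C9-C7 distance at the transition state.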